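The bonds to be made and broken are named by the labels in `C/[N:3]=[C:2](C)/[CH:6]=[C:5](/C)[O:1][C:8](=O)c1ccncc1>>C[N:3](/[C:2](C)=[CH:6]\[C:5](C)=[O:1])[C:8](=O)c1ccncc1`: N3-C8 forms and O1-C8 breaks. As drawn, from left to right, this step is a 1,5-shift of an acyl group from oxygen to nitrogen.

What is the molecule on the left? The atoms N3, C2, C6, C5 and O1 form an open chain, with an imine at one end and an enol ester at the other. N3 is the imine nitrogen: it carries a methyl group and is double-bonded to C2. C2 carries a methyl group and is joined to C6 by a single bond. C6 bears one hydrogen and is double-bonded to C5. C5 carries a methyl group and O1. O1 is the ester oxygen, singly bonded to both C5 and C8.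

What does the acyl group consist of? C8 is a carbonyl carbon. It carries a doubly bonded oxygen and a pyridine ring, attached through the ring carbon opposite the ring nitrogen.

What is the molecule on the right? It is an amide and a ketone in one open chain. N3 is now an amide nitrogen with three carbon neighbours: its methyl carbon, C2 and C8. C8 is the amide carbonyl carbon. O1 is the ketone oxygen on C5.

Which bonds of the chain differ between the two drawings? N3-C2 drops to a single bond. C2-C6 rises to a double bond. C6-C5 drops to a single bond. C5-O1 rises to a double bond.

One set of geometries, optimised at B3LYP-D3(BJ)/def2-SVP, serves both levels; the energies are electronic, in the gas phase; reaction energies are differences between the reactant and the product, each at its lowest located minimum. This step's reaction energy reads -10.8 kcal/mol at B3LYP-D3(BJ)/def2-SVP and -10.1 kcal/mol at B3LYP-D3(BJ)/def2-TZVP; that is a shift of +0.7 kcal/mol. For this class (156 counted steps), shifts run from +0.6 kcal/mol to +2.4 kcal/mol in eight cases of ten, with a median of +1.5 kcal/mol; among those counted, this step lies inside that span. With a further step of this class in hand, the reaction energy at B3LYP-D3(BJ)/def2-TZVP is estimated as the one at B3LYP-D3(BJ)/def2-SVP plus 1.5 kcal/mol, allowing 0.9 kcal/mol, as far as that span reaches from the median; such a margin covers the move from one level to the other and says nothing of the error left at the second. For this step the rule yields -10.8 kcal/mol plus 1.5 kcal/mol, that is -9.3 kcal/mol; the value computed at B3LYP-D3(BJ)/def2-TZVP is -10.1 kcal/mol; the two values lie 0.8 kcal/mol apart, inside the margin.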